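How close can a look at the structures alone come to the barrier and the forming bond of this step?

Let us take it slowly, and begin with what the forecaster had. It could see the drawn structures and which bonds change, and it saw no number from the calculation. Here is the reaction as it was drawn: `[cH:6]1c(-[n+]2noc(c2CNc2ccc(cc2)F)[O-])cc[c:7](OC)[cH:3]1.[CH3:2]>>c1cc(F)ccc1NCc1[n+](C2=CC=[C:7]([C@@H:3]([CH:6]2)[CH3:2])OC)noc1[O-]`

The step is an addition of a small carbon radical to a ring carbon of a six-membered aromatic ring.

Read the labels first. In the substrate, C3 is a ring carbon bearing hydrogen, and it is bonded to C6 and C7. C7 carries the methoxy group. The ring carbon next to C6 carries the positively charged nitrogen of a five-membered ring. The methyl radical brings C2. C3-C2 forms, and the product shows C3-C6 and C7-C3 drawn as single bonds.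

Now follow the forecaster's reasoning. The forecaster reasoned that the new bond would largely repay the cost of disturbing the ring. It therefore expected an early transition state with a long forming bond. The forecaster pictured the unpaired electron of the product spread over C6, C7 and the carbon para to C3. It reasoned that the methoxy group would give a small stabilization. It thought the cationic nitrogen substituent would act through a mild inductive pull. The forecaster expected that pull to help a little because it judged the methyl radical weakly nucleophilic. The forecaster expected dispersion and polarization from the large substrate to ease the barrier slightly as well. The forecaster reasoned from methyl addition to plain benzene and expected the barrier for this ring to lie a bit lower. It expected C3-C2 in the transition structure to have a length typical of an early radical addition.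

Now we can turn to the calculation. Barriers start from the separate molecules, as gas-phase electronic energy. The source of coordinates and energies is a neural network potential, OrbMol v2.

For the step as a whole, the calculation returns a reaction energy of -20.2 kcal/mol between the separate, relaxed molecules of the two sides. The height your question asks about comes out as a barrier of 6.9 kcal/mol. The blind forecast of 7.0 kcal/mol for the barrier lies 0.1 kcal/mol over the calculated value. One starting conformer stands behind the barrier.

Next, look at the geometry around the reacting carbon. The ring shows C3-C6 of length 1.38 Å at the reactant end of the path, C3-C6 at 1.40 Å in the transition structure and C3-C6 at 1.50 Å in the path's last minimum. The other ring neighbour of C3 gives a C7-C3 length of 1.40 Å in the path's first minimum, C7-C3 at 1.42 Å at the transition state and C7-C3 at 1.50 Å at the product end of the path. The new bond appears in the product as C3-C2 at 1.54 Å at the path's end. The saddle point itself has C3-C2 measuring 2.20 Å at the transition state. The guess of 2.30 Å for C3-C2 is 0.10 Å longer than the calculated value. The potential mimics ωB97M-V/def2-TZVPD. A fit to DFT on steps of this kind raised the energy of the separated reactants by four tenths of a kcal/mol.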